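`Nc1[nH][cH:9][cH:1][cH:10]1>>N[C+]1N[CH2:9][C-:1]=[CH:10]1` is the first reaction and `N[C:7](C/[CH:5]=[CH:12]\O)=[O:8]>>N[C@:7]12C[C@H:5]1[C@@H:12](O)[O:8]2` is the second reaction. How do the barrier of the hydrogen shift on the aminopyrrole ring and the barrier of the double ring closure in the open-chain amide stand to each other in electronic energy, and how do they stand in free energy?

Notes to self: structures come ahead of anything else. The first reaction starts from `Nc1[nH][cH:9][cH:1][cH:10]1`, a pyrrole. It is a five-membered ring of four carbons and one nitrogen, and the nitrogen carries its own hydrogen. One of the two carbons next to that nitrogen bears an amino group and has no label. The carbon on the other side of the ring nitrogen is C9, with one hydrogen. Going on round the ring from C9 comes C1, whose hydrogen is H1, then C10, also with one hydrogen. C10 is joined to the amino-bearing carbon, which completes the ring.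

What happens: H1 moves from C1 to the neighbouring C9. C1-H1 breaks and C9-H1 forms. One bond forms and one breaks, and both end at the same hydrogen. The ring skeleton stays whole, and no ring atom leaves or joins. Around the shift the ring bonds are redrawn: C1-C9 drops to a single bond, and C10-C1 rises to a double bond. The product `N[C+]1N[CH2:9][C-:1]=[CH:10]1` has C9 as a methylene carbon with two hydrogens, the former H1 being one of them. C1 has no hydrogen and is drawn with a negative charge. The unlabelled carbon between the two nitrogens is drawn with a positive charge. Neither charge is in the starting drawing. The amino group and the ring nitrogen keep their hydrogens. At the saddle point C1, H1 and C9 make a ring of three atoms, and C10 stands outside it.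

The second reaction starts from `N[C:7](C/[CH:5]=[CH:12]\O)=[O:8]`, an open chain with no ring. At one end sits a primary amide: C7 is the carbonyl carbon, O8 its oxygen, and the amino group hangs on C7. From C7 the chain goes through an unlabelled methylene carbon to C5. C5 is double-bonded to C12, and C12 bears a hydroxyl group. Each of C5 and C12 has one hydrogen.

Two bonds form here and none breaks. C7-C5 forms; C7, the methylene carbon and C5 are then a three-membered ring of carbons. C12-O8 forms; C7, C5, C12 and O8 are then a four-membered ring. The two rings share the edge from C7 to C5. The two double bonds of the starting chain are used up: C12-C5 drops to a single bond and C7-O8 drops to a single bond. In the product `N[C@:7]12C[C@H:5]1[C@@H:12](O)[O:8]2` C7 carries four single bonds, to the amino nitrogen, to O8, to the methylene carbon and to C5. The hydroxyl group still sits on C12, which now has two oxygens on it. No charge is drawn anywhere, and C7, C5 and C12 are drawn as stereocentres. At the saddle point the reacting atoms C7, C5, C12 and O8 form a ring of four atoms. Every hydrogen stays on the atom that held it at the start.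

Alike, read off the drawings: each molecule bears an amino group on a carbon, each has four bonds that change, and in each of them two of the four change their order without forming or breaking. Not alike: the pyrrole is one ring at the start and one ring at the end, while the amide goes from an open chain to a bicycle. The pyrrole holds no oxygen, the amide holds two. The pyrrole's product is drawn with a pair of charges, the amide's with none. Stereocentres are drawn for the bicycle alone. In the pyrrole the atom that changes its place is a hydrogen; in the amide carbon joins carbon and carbon joins oxygen.

Reading the forming and breaking bonds side by side, one or more of the bonds that form or break in the first reaction end at a hydrogen atom, in the second reaction none does; both start from one molecule and end as one.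

The level is ωB97M-V/def2-TZVP on geometries from B3LYP-D3(BJ)/def2-SVP in the gas phase throughout; each barrier is counted from the minimum at the reactant end of the path. Zero-point and thermal terms come from a frequency calculation at B3LYP-D3(BJ)/def2-SVP, at 298.15 K. The first reaction's barrier in kcal/mol: electronic energy 68.5; with zero-point energy 65.3; enthalpy 65.1; free energy (harmonic, 1 atm) 65.7; free energy (low modes after Grimme, 1 M) 65.6. For the second reaction, in kcal/mol: 68.6 in electronic energy, 67.0 with zero-point energy, 66.6 as an enthalpy, 68.1 as a free energy (harmonic, 1 atm), 67.7 as a free energy (low modes after Grimme, 1 M). A move of the standard state from 1 atm to 1 M changes neither free-energy barrier: one species goes in and one saddle point comes out in each reaction. The low modes' treatment after Grimme moves the first reaction's barrier by -0.1 and the second's by -0.4 kcal/mol in the last step, apart from the standard state.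

One molecule passes a hydrogen along its ring, the other joins carbon and oxygen atoms: with zero-point energy the first reaction's barrier changes by -3.2 and the second reaction's by -1.6 kcal/mol: the lower step, by 1.6 kcal/mol, is the first reaction's. Counted off the drawings, the bonds to hydrogen are six in the aminopyrrole and seven in the amide, C1-H1 among the six: the first reaction has six modes above 2,500 cm-1 in the reactant and five at the saddle point; the second has seven and seven; in both the first count equals the number of bonds to hydrogen atoms; in the first reaction one bond to hydrogen breaks, C1-H1, and one such mode is missing at the saddle point; in the second reaction none breaks and none is missing. With C1-H1 in mind, the calculation finds that the first reaction's zero-point step has -4.7 from the modes above 2,500 cm-1 and +1.5 kcal/mol from all other modes together, the second's +0.4 and -2.0 kcal/mol: the part of the modes above 2,500 cm-1 is the lower in the first reaction, by 5.1 kcal/mol. For my pair, hydrogen shift against ring closure, as in 79 of 100 pairs of this kind, the reaction with a hydrogen among the atoms whose bonds form or break has the lower zero-point step. In the first reaction the bond to hydrogen that is being broken has lost its stiff stretch at the saddle point: that motion has become the way over the barrier; half a quantum of a stretch near 3,000 cm-1, some 4 kcal/mol, is no longer there to be paid. Next, the aminopyrrole and its migrating H1: among the 830 reactions from one molecule, where a hydrogen goes from carbon to carbon, the zero-point step has a median of -3.7 and its first and last tenth at -5.2 and -2.7 kcal/mol: the first reaction's, -3.2 kcal/mol, lies between these two tenths. In the case of the amide that ends as a bicycle, among the 2,894 reactions from one molecule with no hydrogen among the atoms whose bonds form or break, whose changing bonds close a ring of four, the zero-point step has a median of -1.9 and its first and last tenth at -3.3 and -0.8 kcal/mol: the second reaction's, -1.6 kcal/mol, lies between these two tenths. And now the opening question on the hydrogen shift and the ring closure: in electronic energy the two barriers lie within 1.0 kcal/mol of each other; in free energy (low modes after Grimme, 1 M) the second reaction's is the higher by 2.1 kcal/mol.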